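Groups on the reacting atoms, as drawn in `C[c:5]1[n:4][cH:11][cH:1][n:7][n:6]1.CC(=O)O[CH:3]=[CH2:10]>>CC(=O)O[C@@H:3]1[C@:5]2(C)[N:4]=[CH:11][C@@H:1]([N:7]=[N:6]2)[CH2:10]1`: C5 carries a methyl group, C1 one hydrogen, C3 one hydrogen and an acetoxy group bonded through its oxygen, C10 two hydrogens. Next to C5 stand N4 and N6; next to C1 stand N7 and C11, and C11 has one hydrogen. As drawn, from left to right, this step is a Diels-Alder reaction of an azine with an alkene.

The azine `C[c:5]1[n:4][cH:11][cH:1][n:7][n:6]1` is a six-membered ring of three nitrogens and three carbons, and the methyl group is its one substituent. Going round the ring: C5, N4, C11, C1, N7, N6, then back to C5. So N6 and N7 are neighbours, N4 stands by itself between C5 and C11, and C5 and C1 lie opposite each other, three bonds apart either way round. The other molecule is vinyl acetate `[CH2:10]=[CH:3]OC(C)=O`: its alkene carbons are C3, which bears the acetoxy group, and C10, the methylene end.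

C5-C3 and C1-C10 form, so the acetoxy-bearing carbon bonds to the methyl-bearing carbon and the methylene end bonds to the ring carbon with the hydrogen. C5-N6, N7-C1, C5-N4, C11-C1 and C3-C10 each drop to a single bond. N6-N7 and N4-C11 each rise to a double bond.

New in the product `CC(=O)O[C@H:3]1[CH2:10][C@H:1]2[CH:11]=[N:4][C@:5]1(C)[N:6]=[N:7]2` is a bicycle: C5 and C1 are its bridgeheads, linked by three two-atom bridges, C3-C10, N4-C11 and N6-N7. C5 now bears four single bonds, to the methyl group, N4, N6 and C3, and C10 is a methylene between C3 and C1. Nothing leaves: the product holds every atom of both molecules.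

In this class two molecules meet at the saddle point; level, geometries and harmonic frequencies: B3LYP-D3(BJ)/def2-SVP, gas phase; both barriers count from the separated molecules. Zero-point energy is what a molecule's vibrations keep at absolute zero; a barrier takes in its change from starting point to saddle point. The barrier goes from 19.0 kcal/mol in electronic energy to 20.9 kcal/mol with zero-point energy: by +1.9 kcal/mol. 223 reactions counted for the class: a median correction of +1.8 kcal/mol, four in five between +1.5 kcal/mol and +2.1 kcal/mol. Adding 1.8 kcal/mol to the electronic barrier of each of these reactions gave the one with zero-point energy to within 0.3 kcal/mol in at least four cases in five: the margin to keep. For this reaction the sum is 20.8 kcal/mol, the computed barrier 20.9 kcal/mol: a gap of 0.1 kcal/mol, inside the margin.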